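What the forecaster could see in this case was the drawing of the step, the bonds that change, the level and the medium. What it could not see was any number from the calculation. The barrier, the lengths of the forming bonds and the look of the transition state it had to reason toward from the structures alone.

The step as drawn is `CC(=O)[N-:1]/[N+:3](C)=[N:6]/C.C1C[CH:9]=[CH:7]O1>>CC(=O)[N:1]1[N:3](C)[N:6](C)[C@H:7]2OCC[C@@H:9]12`. As drawn, from left to right, this step is a 1,3-dipolar cycloaddition of an azimine to an alkene. Partner A is `C/[N:6]=[N+:3](\C)[N-:1]C(C)=O`, which bears N1, N3 and N6, and partner B is `[CH:9]1=[CH:7]OCC1`, which bears C7 and C9.

The drawing can be read as follows. N1 carries the formal negative charge and an acetyl group, N3 carries the formal positive charge and a methyl group, and N6 carries a methyl group. Partner B is drawn as a five-membered ring. Within that ring, C7 is bonded to the ring oxygen and C9 to a ring methylene. Two bonds form, N6-C7 and N1-C9. N6-N3 drops to a single bond, and C7-C9 drops to a single bond. The product as drawn holds two five-membered rings that share one bond.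

The forecaster reasoned that the acetyl group on N1 would pull the anionic charge into the carbonyl. It reasoned that N1 would then be the electrophilic end of the dipole, and that N6 with its methyl group would be the nucleophilic end, but this is probably mistaken: the anionic N1 is more likely the nucleophilic end and N6 the electrophilic one. The forecaster thought of C9 as the nucleophilic carbon of partner B, and of C7 as the carbon where the ring oxygen would stabilize positive charge. From the polarity it had assumed for the dipole, it argued that N1 and C9 would match well in charge, and that N6 and C7 would match as well. It expected N1-C9 to be the advanced bond at the transition state and N6-C7 to be the lagging and longer one, since the oxygen would support positive character at C7. The forecaster concluded that the transition state would be central, since both forming bonds would still be stretched and charge transfer from partner B into partner A would be significant. The forecaster judged the barrier from the electron-rich partner B and the acyl activation of partner A, and it expected the dipole to lose some conjugation with the acetyl group, which would raise the cost slightly.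

The geometry of the saddle point comes first. The optimised structure has N6-C7 measuring 2.10 Å at the transition state. The forecast of 2.35 Å for N6-C7 is 0.25 Å longer than the calculated value. The other new bond shows N1-C9 measuring 2.13 Å. The forecast of 2.05 Å for N1-C9 is 0.08 Å shorter than the calculated value and counts as a hit. The same two bonds close the path with N6-C7 measuring 1.43 Å at the product end of the path and N1-C9 measuring 1.47 Å.

The electrons in these bonds are the next matter. By bond order is meant the Wiberg bond order in the IAO basis, by charge the IAO charge, at B3LYP-D3(BJ)/def2-SVP. The saddle point carries a bond order of 0.39 for N6-C7 at the transition state and a bond order of 0.36 for N1-C9. Inside the two partners the calculation has a bond order of 1.29 for N6-N3 and a bond order of 1.39 for C7-C9. N6-C7 has covered 37% of the way to its product bond order, and N1-C9 has covered 37% of the way to its product bond order. The blind forecast that the transition state would be central does not hold: the transition state is early. N6-C7 and N1-C9 are about equally far along at the transition state, with a synchronicity of 1.00 at the transition state. The path has a single stage, and along the path N6-C7 and N1-C9 change together.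

Charge moves between the molecules on the way to the saddle point. On one side, partner A has taken up 0.11 e of charge at the transition state. On the other, partner B has given up 0.11 e of charge at the transition state. At N1 the calculation has -0.36 e on N1 at the reactant end of the path and -0.24 e on N1 at the transition state. Across the new bond, the atom C9 carries -0.22 e on C9 at the reactant end of the path and -0.13 e on C9 at the transition state.

The energies come next. Unless the sentence names something else, read every energy as electronic energy at ωB97X-D/def2-TZVP on geometries from B3LYP-D3(BJ)/def2-SVP in the gas phase and every barrier as measured from the complex of the two partners. The path computed for this step runs through the endo saddle point. The step as a whole comes out with a reaction energy of -35.0 kcal/mol at ωB97X-D/def2-TZVP//B3LYP-D3(BJ)/def2-SVP in the gas phase, in electronic energy, between the minima at the two ends of the path. The cost of reaching the saddle point can be divided between the partners and their contact: the 8.8 kcal/mol of electronic energy to distort partner A, the 10.5 kcal/mol of electronic energy to distort partner B and the electronic interaction energy of -13.3 kcal/mol between them add up to the barrier of 6.0 kcal/mol in electronic energy above the separated molecules at B3LYP-D3(BJ)/def2-SVP in the gas phase. Beside it stands a 16.4 kcal/mol barrier at B3LYP-D3(BJ)/def2-SVP in the gas phase, in electronic energy, above the complex of the two partners. One caution: in a basis of this size each partner borrows the other's basis functions once the two are close, which lowers the complex and the transition state by a few kcal/mol against the separated molecules (basis-set superposition). The medium enters after that: the barrier, counted from the separated molecules, rises by 1.6 kcal/mol on the way from the gas phase into the SMD (solvation model based on density) continuum model of toluene, at B3LYP-D3(BJ)/def2-SVP, in electronic energy. A second medium enters in the same way: the barrier, counted from the separated molecules, rises by 3.3 kcal/mol on the way from the gas phase into the SMD (solvation model based on density) continuum model of acetonitrile, at B3LYP-D3(BJ)/def2-SVP, in electronic energy.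

The remaining question is the height of the barrier under the convention of this discussion. The step faces a 23.2 kcal/mol barrier at ωB97X-D/def2-TZVP//B3LYP-D3(BJ)/def2-SVP in the gas phase, in electronic energy, above the complex of the two partners. The blind forecast of 14.0 kcal/mol for the barrier in electronic energy above the complex of the two partners at ωB97X-D/def2-TZVP//B3LYP-D3(BJ)/def2-SVP in the gas phase lies 9.2 kcal/mol under the calculated value.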